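`C[C@H]1[C@H](C=O)[C@:6]2(C)[N:4]=[N:1][C@H:3]1[N:7]=[N:5]2>>C[C@H]1[C@H](C=O)[C:6](C)=[N:4][N:1]=[CH:3]1.[N:7]#[N:5]`

`C[C@@H]1[C@@H](C(=O)N(C)C)[C@@:6]2(C)[N:4]=[N:1][C@@H:3]1[N:7]=[N:5]2>>C[C@@H]1[C@@H](C(=O)N(C)C)[C:6](C)=[N:4][N:1]=[CH:3]1.[N:7]#[N:5]`

One class holds both reactions shown: taken from left to right as drawn, either one is a retro-Diels-Alder loss of dinitrogen from the bridged adduct of an azine and an alkene or allene.

The single change between the two structures is one group on a ring carbon: the formyl member carries a formyl group there, and the dimethylcarbamoyl member carries a dimethylcarbamoyl group. On the left-hand side of each reaction stands one bridged bicyclic molecule. Its bridgeheads are C6 and C3, and three bridges link them: the doubly bonded nitrogen pair N4 and N1, the doubly bonded nitrogen pair N5 and N7, and a two-carbon bridge. On the right-hand side stand two molecules: a six-membered ring of four carbons and two nitrogens, and dinitrogen. In both reactions C6-N5 and N7-C3 break, and neither bond exists on the right-hand side. N5 and N7 make up the dinitrogen molecule, in which N5-N7 rises to a triple bond. In the ring, C6-N4 and C3-N1 each rise to a double bond, and N1-N4 drops to a single bond. The changed group stands on the two-carbon bridge of the left-hand side, on the carbon bonded to C6, and it keeps that carbon in the ring of the right-hand side. On both sides it sits next to C6, an atom whose bonds change. The methyl-bearing carbon lies between the group's carbon and C3.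

The structures of reactants and products were optimised once, at B3LYP-D3(BJ)/def2-SVP, and their harmonic frequencies come from that level too; the reaction energies compared come from the single level B3LYP-D3(BJ)/def2-SVP, for the gas phase; one definition serves both members: right-hand side less left-hand side, taken between the separate, relaxed molecules of the two sides; lower means more negative or less positive, and a lower member is named only where the two differ by more than 1.0 kcal/mol; the conditions behind a free energy are an ideal gas at 1 atm for each molecule, and 298.15 K; two product molecules have more free motion than the one reactant had, and only the free energy counts that gain of entropy.

In electronic energy the formyl member shows a reaction energy of -32.3 kcal/mol, the dimethylcarbamoyl member one of -34.0 kcal/mol: the dimethylcarbamoyl member is lower in reaction energy by 1.7 kcal/mol.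

The formyl member has a reaction energy of -47.3 kcal/mol in free energy, the dimethylcarbamoyl member one of -49.4 kcal/mol; the dimethylcarbamoyl member's reaction energy is the lower of the two, by 2.1 kcal/mol.

Run the dimethylcarbamoyl member's reaction forwards and the formyl member's backwards, on paper: the energy of that exchange is the dimethylcarbamoyl member's reaction energy less the formyl member's.

From electronic energy to free energy, -15.0 kcal/mol is the shift of the formyl member's reaction energy and -15.4 kcal/mol that of the dimethylcarbamoyl member's; the difference reads -1.7 kcal/mol in electronic energy and -2.1 kcal/mol in free energy and so changes by 0.4 kcal/mol.

From 385 reactions of this class 416 pairs were formed and counted: by size, reaction energies shift by 15.3 kcal/mol in the median and differences change by 0.2 kcal/mol; eight in ten differences change by no more than 0.4 kcal/mol; a lower member is named in electronic energy in 191 pairs; in free energy that member stays lower in 174, gives way in none, and the call is too close in 17; this pair is one of the pairs counted for the class.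

Given a further pair from this class, no correction is applied: the difference in electronic energy is taken over in free energy, and eight times out of ten that misses by 0.4 kcal/mol or less; the lower member stays the lower in 174 of 191 pairs that can be ranked; for a single reaction energy the median shift is 15.3 kcal/mol: at least twice a difference's 0.2 kcal/mol; the 0.4 kcal/mol reflects how the differences scatter, not how accurate the harmonic treatment is.

This pair: a change of 0.4 kcal/mol in the difference, within the 0.4 kcal/mol that covers eight pairs in ten; in electronic energy as in free energy, the lower reaction energy belongs to the dimethylcarbamoyl member.

How often such an estimate holds was counted on some computed cases of the class; for further cases it may hold less often.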